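Where on its path does the saddle point of this step lie, and how does it stand among steps of its class?

Take the bonds by their labels, in the reaction as drawn, `CC(=O)c1ccc([C@@:2]2(C(F)(F)F)[CH2:4][C:3](=O)[O:8]2)cc1>>CC(=O)c1ccc([C:2](C(F)(F)F)=[O:8])cc1.O=[C:3]=[CH2:4]`: C4-C2 breaks, O8-C3 breaks, C4-C3 rises to a double bond and C2-O8 rises to a double bond.

The step drawn here, read from left to right, is a [2+2] cycloreversion of a beta-lactone to a ketene and a carbonyl compound.

Now read the reactant atom by atom, starting from its labelled structure, `CC(=O)c1ccc([C@@:2]2(C(F)(F)F)[CH2:4][C:3](=O)[O:8]2)cc1`. The four-membered ring runs C2, C4, C3, O8 and closes back onto C2. C2 bears four different partners: O8, C4, the carbon of a trifluoromethyl group and a carbon of a benzene ring. It carries no hydrogen, and it is the stereocentre of the molecule. C4 is a methylene group with two hydrogens, and it stands between C2 and C3. C3 is the carbonyl carbon of the ring ester, with a double bond to its own oxygen and single bonds to C4 and O8. O8 is the ring oxygen, bonded to C2 and C3 and to nothing else.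

The benzene ring on C2 has an acetyl group on the opposite ring carbon. That acetyl group holds none of the bonds that change, and it reaches the product as drawn.

Cutting the two breaking bonds divides the ring into two pairs of atoms. C2 and O8 stay joined and end up in `CC(=O)c1ccc([C:2](=[O:8])C(F)(F)F)cc1`, where C2 is a ketone carbon and O8 is its oxygen. C2 keeps the trifluoromethyl group and the benzene ring, which now carries two ketone groups. C3 and C4 stay joined and end up in the ketene `[CH2:4]=[C:3]=O`. There C4 is the methylene end with its two hydrogens, and C3 is the central carbon with its own oxygen. One molecule has become two.

How far have C4-C2 and O8-C3 come at the saddle point, and how does that stand beside the reaction energy?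

At B3LYP-D3(BJ)/def2-SVP in the gas phase: electronic energies, counted from the minimum at the reactant end of the path; a bond's progress is the share made of its change in Wiberg bond order between the path's two ends.

This step's barrier is 53.0 kcal/mol and its reaction energy +25.4 kcal/mol.

At the saddle point C4-C2 measures 2.21 Å (bond order 0.36) and O8-C3 measures 1.84 Å (bond order 0.40).

At the saddle point the two breaking bonds have come 62% of their way on the mean; its class, 143 steps computed alike, has a median of 62%, with eight of ten from 55% to 68%: this step lies inside that span.

Up to a reaction energy of +25.4 kcal/mol, their median, these steps make up the less uphill half, with saddle points at a median of 57%; the other half at 65%: in this class the bonds have come less far at the saddle points of the less uphill steps; this step is of the less uphill half.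

Three classes computed alike, in the order of their median reaction energies, each with that median and with the median of how far the bonds have come at its saddle points: a 1,3-dipolar cycloaddition of a nitrile oxide to an alkene, 1,461 steps: -34.6 kcal/mol, 26%; a rearrangement of an isocyanide to a nitrile, 195 steps: -19.3 kcal/mol, 61%; this step's class, 143 steps: +25.4 kcal/mol, 62%.

A next step of this step's class has 7 points to allow for around the class's median: eight of ten or more of its steps keep within that; less far the less uphill that next step is. At the more reliable ωB97M-V/def2-TZVP the median reaction energy for the 1,3-dipolar cycloaddition of a nitrile oxide to an alkene would be about -45 kcal/mol in place of -34.6 kcal/mol.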